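At the reactant end of the path two ions lie side by side in one complex: the hydrosulfide anion `[SH-:7]` and the trimethylsulfonium cation `C[S+:8](C)[CH3:3]`. The anion is a single sulfur, S7, with one hydrogen and the negative formal charge. The cation has a sulfur, S8, with the positive formal charge and three methyl groups; one of these methyl carbons is C3. At this end S7 has no bond to carbon at all.

What has to happen is read from the products, `[SH:7][CH3:3]` and `C[S:8]C`. In methanethiol the methyl carbon C3 is bonded to S7; in dimethyl sulfide S8 keeps its two other methyl groups and has no formal charge. So S7-C3 forms and C3-S8 breaks, and the whole reaction is `[SH-:7].C[S+:8](C)[CH3:3]>>[SH:7][CH3:3].C[S:8]C`. One methyl group changes hands between two sulfur atoms, and two ions become two neutral molecules.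

That leaves several things open. Does the transfer run through one stage or through an intermediate? Where on the path does the top lie, and how high is it? How do the two sulfur-carbon contacts stand at the top, and how at the end?

The count of stages comes at once: in the calculation, the path has a single stage. There is one saddle point to look for between the two ends.

Two conventions are needed to describe that saddle point. For the bonds, bond orders are Wiberg bond orders in the IAO basis and charges are IAO charges. For the energies, unless something else is named, an energy here is an electronic energy at B3LYP-D3(BJ)/ma-def2-SVP (with p functions on hydrogen) in a conductor-like polarizable continuum model of acetonitrile, and a barrier is counted from the complex of the two partners; the geometries were optimised in that medium too.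

Where, then, is the top? The thing to look at there is C3 with a sulfur on either side, each contact with its own length and bond order: at 44% of the stretch of the path in which the bonds change the electronic energy at B3LYP-D3(BJ)/ma-def2-SVP (with p functions on hydrogen) in a conductor-like polarizable continuum model of acetonitrile is 17.2 kcal/mol above the complex of the two partners, with S7-C3 at 2.53 Å (bond order 0.43), C3-S8 at 2.29 Å (0.51). This is the saddle point itself, as the transition state lies at 44% of the stretch of the path in which the bonds change. As to its character, judged by how far the bond changes have come, the transition state is central.

How does each of the two bonds move along the stretch? The computed bond orders locate a midpoint for each of them. For the new bond, S7-C3 reaches half of its change at 50% of the stretch of the path in which the bonds change. For the old one, C3-S8 reaches half of its change at 45% of that stretch.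

How high is the top, stated as a barrier? The optimised structures yield a barrier in electronic energy above the complex of the two partners at B3LYP-D3(BJ)/ma-def2-SVP (with p functions on hydrogen) in a conductor-like polarizable continuum model of acetonitrile that comes to 17.2 kcal/mol. A second functional with another basis set, applied to the same geometries, returns a barrier in electronic energy above the complex of the two partners at ωB97M-V/def2-TZVP//B3LYP-D3(BJ)/ma-def2-SVP (with p functions on hydrogen) in a conductor-like polarizable continuum model of acetonitrile that comes to 23.1 kcal/mol.

What remains is the far end of the stretch. There the questions are what holds C3 to S7, what is left between C3 and S8, and where the energy stands against the starting complex: at 100% of the stretch of the path in which the bonds change the electronic energy at B3LYP-D3(BJ)/ma-def2-SVP (with p functions on hydrogen) in a conductor-like polarizable continuum model of acetonitrile is 7.1 kcal/mol below the complex of the two partners, with S7-C3 at 1.96 Å (bond order 0.96), C3-S8 at 2.84 Å (0.04).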